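On seeing `CC(C)C[C:7](=[O:1])[CH:5]=[C:2]=[O:9].[CH2:6]=[O:4]>>CC(C)C[C:7]1=[CH:5][C:2](=[O:9])[O:4][CH2:6][O:1]1`, the forecaster thought of a four-atom chain running from O1 through C7 and C5 to C2, with C6 and O4 as the two-atom partner.

The step drawn here, read from left to right, is a [4+2] cycloaddition of an alpha-oxoketene with a carbonyl compound to a 1,3-dioxin-4-one.

Partner A is `CC(C)C[C:7](=[O:1])[CH:5]=[C:2]=[O:9]`, which bears O1, C2, C5, C7 and O9, and partner B is `[CH2:6]=[O:4]`, which bears O4 and C6.

What must change in the drawing? Two bonds form, O1-C6 and C2-O4, and they close a six-membered ring of O1, C7, C5, C2, O4 and C6. O9 stays outside that ring as the carbonyl oxygen on C2, and the isobutyl group stands on C7. In the same step C7-C5 rises to a double bond, while O1-C7, C5-C2 and C6-O4 each drop to a single bond.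

What should the step look like? The forecaster reasoned that the ketene carbon C2 was strongly electrophilic. It expected the lone pair of O4 to attack C2 directly. The forecaster assumed that the acyl oxygen O1 was a comparatively weak nucleophile for reaching C6. It therefore expected C2-O4 to be a stretched but real bond at the transition state. O1-C6 should have been only beginning to form at that point. The forecaster judged formaldehyde to be the smallest carbonyl partner, with a carbon as accepting as a simple aldehyde could offer. It inferred its figure for the barrier from these points. The forecaster concluded that the transition state would be early because the second bond would be so undeveloped.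

How high is the climb? What follows is electronic energy at ωB97M-V/def2-TZVP on geometries from B3LYP-D3(BJ)/def2-SVP in the gas phase wherever nothing else is named, with each barrier counted from the complex of the two partners. The step as a whole carries a -29.1 kcal/mol reaction energy in electronic energy between the minima at the two ends of the path at ωB97M-V/def2-TZVP//B3LYP-D3(BJ)/def2-SVP in the gas phase. The barrier in electronic energy above the complex of the two partners in the gas phase, always with the saddle point and the minima on both sides as optimised at B3LYP-D3(BJ)/def2-SVP, comes to 5.4 kcal/mol at B3LYP-D3(BJ)/def2-SVP, 6.5 kcal/mol at B3LYP-D3(BJ)/def2-TZVP, 10.1 kcal/mol at M06-2X/6-311+G(d,p), 4.7 kcal/mol at PBE0-D3(BJ)/def2-SVP and 8.2 kcal/mol at ωB97M-V/def2-TZVP. The blind forecast of 10.0 kcal/mol for the barrier in electronic energy above the complex of the two partners at ωB97M-V/def2-TZVP//B3LYP-D3(BJ)/def2-SVP in the gas phase came out 1.8 kcal/mol too high, which counts as a hit.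

What does the climb ask of each partner? The electronic distortion energy of partner A at B3LYP-D3(BJ)/def2-SVP in the gas phase, 10.0 kcal/mol, is larger than that of partner B, 1.4 kcal/mol. Between them the calculation finds an electronic interaction energy of -14.1 kcal/mol between the two distorted partners at the transition state at B3LYP-D3(BJ)/def2-SVP in the gas phase.

What do the two new contacts measure at the saddle point? The optimised structure, which has a single imaginary frequency of 171i cm-1, places O1-C6 at 2.16 Å at the transition state. The forecast of 2.35 Å for O1-C6 came out 0.19 Å too long. The partner contact in that structure is C2-O4 at 2.17 Å. The forecast of 1.85 Å for C2-O4 came out 0.32 Å too short. The product end of the path then has O1-C6 at 1.42 Å at the product end of the path and C2-O4 at 1.39 Å. Turning to the motion across the saddle point, of the stretching of the two forming bonds in the imaginary mode, C2-O4 makes up 70%.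

How much of the bonding change has happened by the saddle point? By bond order is meant the Wiberg bond order in the IAO basis, by charge the IAO charge, at B3LYP-D3(BJ)/def2-SVP. The two forming bonds carry an O1-C6 bond order of 0.19 at the transition state and a C2-O4 bond order of 0.16. Within partner A the chain shows a C7-C5 bond order of 1.16, an O1-C7 bond order of 1.66 and a C5-C2 bond order of 1.49. Partner B shows a C6-O4 bond order of 1.75. O1-C6 has covered 17% of the way to its product bond order, and C2-O4 has covered 16% of the way to its product bond order. On average the two forming bonds stand at 17% of their change in bond order. The blind forecast that the transition state would be early holds: the saddle point is early.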